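`C1CC1/[CH:3]=[CH:5]/[CH:6]=[CH2:8].O=C[C:1](Br)=[CH2:2]`

Two carbon-carbon bonds have to be made here: C8-C1 forms and C3-C2 forms. They join the diene `[CH2:8]=[CH:6]/[CH:5]=[CH:3]/C1CC1` to the bromo aldehyde `[CH2:2]=[C:1](Br)C=O`, and a cyclohexene comes out, `O=C[C@@:1]1(Br)[CH2:8][CH:6]=[CH:5][C@@H:3](C2CC2)[CH2:2]1`. Inside the diene, C8-C6 drops to a single bond and C5-C3 drops to a single bond, while C6-C5 rises to a double bond. In the other partner, C1-C2 drops to a single bond. C1 carries the bromine and the aldehyde group, and C3 carries the cyclopropyl ring. At the saddle point the reacting atoms form a ring of six, with the diene s-cis and the approach endo.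

How high is the climb to that saddle point? And what does the answer depend on, once the kind of energy quoted is changed? One geometry gives several numbers, and a convention has to be fixed before any of them: barriers are counted from the separated molecules; unless something else is named they are given in electronic energy, in the gas phase, at ωB97M-V/def2-TZVP//B3LYP-D3(BJ)/def2-SVP.

On that footing the calculation finds a barrier of 15.5 kcal/mol in electronic energy above the separated molecules at ωB97M-V/def2-TZVP//B3LYP-D3(BJ)/def2-SVP in the gas phase. This is the bare energy of the frozen nuclei. Zero-point energy is the vibrational energy that a molecule keeps even in its lowest state, when all thermal motion is gone. With it included, going from electronic energy to electronic energy with zero-point energy at B3LYP-D3(BJ)/def2-SVP in the gas phase raises the barrier, counted from the separated molecules, by 1.8 kcal/mol, and the result is a barrier of 17.3 kcal/mol in electronic energy with zero-point energy above the separated molecules at ωB97M-V/def2-TZVP//B3LYP-D3(BJ)/def2-SVP in the gas phase. The thermal terms come next, and the computed value is a barrier of 16.6 kcal/mol in enthalpy above the separated molecules at ωB97M-V/def2-TZVP//B3LYP-D3(BJ)/def2-SVP in the gas phase.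

What happens on going to free energy, the quantity that a rate answers to? For this step, going from electronic energy to free energy (harmonic, 1 atm) at B3LYP-D3(BJ)/def2-SVP in the gas phase raises the barrier, counted from the separated molecules, by 15.1 kcal/mol. The saddle point then stands at a barrier of 30.7 kcal/mol in free energy (harmonic, 1 atm) above the separated molecules at ωB97M-V/def2-TZVP//B3LYP-D3(BJ)/def2-SVP in the gas phase. The standard state is a further choice, and at the other one the same treatment yields a barrier of 28.8 kcal/mol in free energy (harmonic, 1 M) above the separated molecules at ωB97M-V/def2-TZVP//B3LYP-D3(BJ)/def2-SVP in the gas phase. The soft vibrations can also be handled differently, which at that same standard state leads to a barrier of 29.5 kcal/mol in free energy (low modes after Grimme, 1 M) above the separated molecules at ωB97M-V/def2-TZVP//B3LYP-D3(BJ)/def2-SVP in the gas phase. Back at the first standard state, this treatment of the soft vibrations leaves a barrier of 31.3 kcal/mol in free energy (low modes after Grimme, 1 atm) above the separated molecules at ωB97M-V/def2-TZVP//B3LYP-D3(BJ)/def2-SVP in the gas phase.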